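How close can someone get to this step's barrier and its forming bond from the structures alone?

Let us take a forecaster who saw the drawn structures and the bonds that change, and who saw no number from the calculation. This is what it had in front of it: `O=C(O)[C@H]1CC(=NO1)[c:9]1[cH:1][c:2](OC2CCCC2)c(OC)cc1.[CH3:8]>>C1CC(CC1)O[C:2]1[C@@H:1]([C:9](C2=NO[C@H](C2)C(O)=O)C=CC=1OC)[CH3:8]`. The step is an attack of a small carbon radical on a carbon of a six-membered aromatic ring.

Look at the labels with me. C1 is a ring carbon bearing a hydrogen. It stands between C2, which carries the cyclopentyloxy group, and C9, which carries the ring with the carbon-nitrogen double bond. The new bond is C1-C8, and in the product C9-C1 and C1-C2 are drawn as single bonds.

Now the forecaster's thinking. The forecaster reasoned that the new bond would more than repay what the ring would give up, and that the step would be clearly exothermic with an early transition state. The unpaired electron was expected to spread onto C9 and into the neighbouring carbon-nitrogen double bond, which should lower the barrier modestly compared with plain benzene. The forecaster judged that the groups on either side of C1 would add only a minor penalty. The forecaster reasoned that joining two species into one would add a free-energy cost on top of the electronic barrier, and that this entropy term would dominate. The forecaster concluded that an early transition state would keep the forming bond long.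

Let us turn to the calculation, with the energies taken up ahead of the geometry. Counting starts at the separate molecules, with gas-phase free energy (Grimme's treatment of low modes, 1 atm and 298 K). OrbMol v2 (a neural network potential) yielded the geometries and energies.

The two sides of the step are linked by a reaction energy of -4.1 kcal/mol between the isolated, relaxed molecules of the two sides. The addition itself carries a barrier that comes to 18.8 kcal/mol. The blind forecast of 17.0 kcal/mol for the barrier lies 1.8 kcal/mol under the calculated value. The path began from a single initial conformer.

Now the geometry, and we begin with the ring bonds around the attacked carbon. The ring has C9-C1 at 1.40 Å at the path's start and C1-C2 measuring 1.38 Å at the path's start. Next come C9-C1 measuring 1.42 Å at the saddle and C1-C2 measuring 1.40 Å in the transition state. Then the computation gives a C9-C1 separation of 1.50 Å at the product end of the path and C1-C2 measuring 1.50 Å at the product end.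

That leaves the new bond, the one your question is about. The optimised structures have C1-C8 of length 1.55 Å in the path's last minimum and C1-C8 measuring 2.20 Å at the transition state. The forecast of 2.29 Å for C1-C8 is 0.09 Å longer than the calculated value. The potential approximates ωB97M-V with def2-TZVPD. The energy of the separated reactants was raised by four tenths of a kcal/mol, to agree with DFT on similar steps.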